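Let's put the two molecules on the board, `C[C:3]1=[CH:5][C:9](=O)[C@H:4]1c1ccco1` and `CC(=O)O[C@@H:4]1[C:9](=O)[CH:5]=[C:3]1C`. Both are four-membered rings on the same skeleton: a ketone carbon C9, a C5 carrying one hydrogen, a C3 carrying a methyl group, and a C4 that closes the ring between C3 and C9. C3 and C5 share the ring double bond. One thing differs between the two drawings: the group on C4 is 2-furyl in one and acetoxy in the other.

Now the event itself, written out for the 2-furyl reaction: `C[C:3]1=[CH:5][C:9](=O)[C@H:4]1c1ccco1>>C/[C:3]([CH:5]=[C:9]=O)=[CH:4]\c1ccco1`. C9-C4 breaks and the ring opens. C3-C4 rises to a double bond, C9-C5 rises to a double bond, and C5-C3 drops to a single bond. The varied group sits directly on an atom that loses a bond.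

Before any number, we have a forecast made from the structures alone. The forecaster reasoned that C4 should become electron-poor as the ring opens. It reasoned that a group on C4 should feed density into the weakening bond. The forecaster argued that the acetoxy oxygen would give muted help, with its lone pair tied to a carbonyl. The forecaster thought that the 2-furyl ring would spread the positive character over the whole ring and give stronger help. The forecaster expected the 2-furyl member to have the lower barrier, and it guessed a definite size for the gap.

Energies are given in electronic energy at ωB97M-V/def2-TZVP//B3LYP-D3(BJ)/def2-SVP in the gas phase, unless something else is named, and a barrier is counted from the minimum at the reactant end of the path. The blind forecast that the 2-furyl member would have the lower barrier holds: the barrier in electronic energy above the minimum at the reactant end of the path at ωB97M-V/def2-TZVP//B3LYP-D3(BJ)/def2-SVP in the gas phase for the 2-furyl member, 24.1 kcal/mol, is lower than that for the acetoxy member, 25.6 kcal/mol. On the size of the gap, the blind forecast of 2.0 kcal/mol for the gap by which the 2-furyl member would lie below the other, both barriers taken in electronic energy above the minimum at the reactant end of the path at ωB97M-V/def2-TZVP//B3LYP-D3(BJ)/def2-SVP in the gas phase, came out 0.5 kcal/mol too large, which counts as a hit. For the change on C4, the barrier in electronic energy above the minimum at the reactant end of the path at ωB97M-V/def2-TZVP//B3LYP-D3(BJ)/def2-SVP in the gas phase of the acetoxy member lies 1.5 kcal/mol above that of the 2-furyl member.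

Now we go to each transition state and start at the bond that the varied group touches, C9-C4. Bond orders are Wiberg bond orders in the IAO basis and charges are IAO charges, at B3LYP-D3(BJ)/def2-SVP. The two members are about the same in the C9-C4 distance and the charge on C9, all at the transition state. The atom to ask about next is C4, the one carrying the varied group. The charge on C4 at the transition state of the acetoxy member, -0.05 e, is more positive than that at the transition state of the 2-furyl member, -0.25 e. Along the reaction path, the transition state is central in both members. Where the step ends, the reaction energy in electronic energy between the minima at the two ends of the path at ωB97M-V/def2-TZVP//B3LYP-D3(BJ)/def2-SVP in the gas phase for the 2-furyl member, 0.2 kcal/mol, and that for the acetoxy member, 1.0 kcal/mol, are about the same.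

One more pair of barriers goes on the board. The calculation gives a barrier for the 2-furyl member of 19.1 kcal/mol in electronic energy above the minimum at the reactant end of the path at B3LYP-D3(BJ)/def2-SVP in the gas phase. Beside it we write a barrier for the acetoxy member of 22.0 kcal/mol in electronic energy above the minimum at the reactant end of the path at B3LYP-D3(BJ)/def2-SVP in the gas phase.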